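The first thought on seeing `CC/[CH:9]=[N+:8](/C)[CH2-:5].CO[C:2](C)=[CH2:4]>>CC[C@H:9]1[N:8](C)[CH2:5][C@:2](C)(OC)[CH2:4]1` is of a ring closing. As drawn, from left to right, this step is a 1,3-dipolar cycloaddition of an azomethine ylide to an alkene. Partner A is `[CH2-:5]/[N+:8](C)=[CH:9]\CC`, which bears C5, N8 and C9, and partner B is `[CH2:4]=[C:2](C)OC`, which bears C2 and C4. Partner A has N8 in the middle, with a methyl group on it. C5 is a bare methylene end carrying the formal minus charge, and C9 carries the ethyl group. Partner B has a methyl and a methoxy group on C2, while C4 is its methylene end. Two bonds form, C9-C4 and C5-C2, so the new ring holds N8, C5, C2, C4 and C9. C9-N8 drops to a single bond, and C4-C2 drops to a single bond as well.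

The forecaster reasoned that both partners were rich in electrons. It expected a weak donor-acceptor match to push the barrier up. The forecaster also thought partner A very reactive and judged the ring closure favourable. From these points it arrived at a figure for the barrier. The two new bonds were expected to differ in length. The forecaster argued that C2 would be hard to reach with a methyl and a methoxy group on it. It reasoned that the methoxy group pushed electron density onto C4. It thought, probably mistakenly, that C9 was the more nucleophilic end of partner A, a role that more likely falls to the unsubstituted C5. Those points should leave C9-C4 the shorter bond at the transition state and C5-C2 the longer one. The forecaster reasoned that a strongly exothermic closure should give a transition state resembling the reactants. It concluded that the transition state would be early, with both bonds long and the ring unformed.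

Now to the calculation, one item at a time. Along the path the bonds change in one stage. Start with the orbitals of the two starting molecules. Partner A carries the HOMO of partner A at -4.1 eV at B3LYP-D3(BJ)/def2-SVP and the LUMO of partner A at 0.0 eV at B3LYP-D3(BJ)/def2-SVP. Partner B carries the HOMO of partner B at -6.0 eV at B3LYP-D3(BJ)/def2-SVP and the LUMO of partner B at 0.8 eV at B3LYP-D3(BJ)/def2-SVP. Across the two pairings, the gap from the HOMO of partner B to the LUMO of partner A at B3LYP-D3(BJ)/def2-SVP, 6.1 eV, is larger than the gap from the HOMO of partner A to the LUMO of partner B at B3LYP-D3(BJ)/def2-SVP, 4.9 eV.

Energies come next. The level is ωB97M-V/def2-TZVP//B3LYP-D3(BJ)/def2-SVP in the gas phase, the energies are given in electronic energy and a barrier is counted from the separated molecules, unless something else is named. Between the two ends of the step lies a reaction energy of -66.0 kcal/mol between the separate, relaxed molecules of the two sides, in electronic energy at ωB97M-V/def2-TZVP//B3LYP-D3(BJ)/def2-SVP in the gas phase. Getting each partner into shape has a price: the electronic distortion energy of partner A at B3LYP-D3(BJ)/def2-SVP in the gas phase, 8.3 kcal/mol, is smaller than that of partner B, 13.4 kcal/mol. The two bent partners meet with an electronic interaction energy of -16.2 kcal/mol between the two distorted partners at the transition state at B3LYP-D3(BJ)/def2-SVP in the gas phase. For the climb itself, a first figure is a barrier of 5.4 kcal/mol above the separated molecules, in electronic energy at B3LYP-D3(BJ)/def2-SVP in the gas phase. The figure to work with is a barrier of 9.4 kcal/mol above the separated molecules, in electronic energy at ωB97M-V/def2-TZVP//B3LYP-D3(BJ)/def2-SVP in the gas phase. The blind forecast of 12.5 kcal/mol for the barrier in electronic energy above the separated molecules at ωB97M-V/def2-TZVP//B3LYP-D3(BJ)/def2-SVP in the gas phase was 3.1 kcal/mol too high.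

Now the geometry of the saddle point. The optimised structure has C9-C4 measuring 2.51 Å at the transition state, against C9-C4 measuring 1.54 Å at the product end of the path. On this distance, the blind forecast of 2.18 Å for C9-C4 at the transition state was 0.33 Å too short. Across the ring, the structure has C5-C2 measuring 2.41 Å, against C5-C2 measuring 1.53 Å at the product end of the path. The blind forecast of 2.48 Å for C5-C2 at the transition state was 0.07 Å too long, which counts as a hit. The guess that C9-C4 would be the shorter of the two new bonds did not hold.

Lengths are one measure, and electrons are another. By bond order is meant the Wiberg bond order in the IAO basis, by charge the IAO charge, at B3LYP-D3(BJ)/def2-SVP. The two new bonds show a C9-C4 bond order of 0.24 at the transition state and a C5-C2 bond order of 0.26. The bonds already present in the partners stand at a C9-N8 bond order of 1.33, a C5-N8 bond order of 1.31 and a C4-C2 bond order of 1.62. Charge passes from one molecule to the other: partner A has given up 0.16 e of charge at the transition state, and partner B has taken up 0.16 e of charge at the transition state. The methylene end of partner A shows -0.44 e on C5 at the reactant end of the path and -0.30 e on C5 at the transition state. The substituted carbon of partner B shows 0.22 e on C2 at the reactant end of the path and 0.17 e on C2 at the transition state.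

How far along is the step at this point? C9-C4 stands at 24% of its change in bond order, and C5-C2 stands at 26% of its change in bond order. The two forming bonds have made 25% of their change in bond order on average. C5-C2 and C9-C4 are about equally far along at the transition state. The blind forecast that the transition state would be early holds: the transition state is early.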